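For the step `CC[c:2]1cc[c:1]([O:9][CH2:11]/[CH:5]=[CH:7]/C)[cH:10][cH:6]1>>CC[C:2]1=[CH:6][C@H:10]([C@H:7](C)[CH:5]=[CH2:11])[C:1](=[O:9])C=C1`, how high is the barrier through the boat transition state, how long are C10-C7 and O9-C11 there, and where on the path does that transition state stand?

As drawn, from left to right, this step is a Claisen-type [3,3]-sigmatropic rearrangement of an allyl vinyl or allyl aryl ether, sulfide or amine.

The forecaster could see the structures, the bonds that change, the level and the medium, and it could see no number of the calculation. The structures show an ether oxygen, O9, on C1 of a benzene ring. O9 also carries the methylene carbon C11. C11 is joined to C5, C5 is double-bonded to C7, and C7 bears a methyl group. An ethyl group stands on C2, opposite C1 in the ring, and C10 is a ring carbon next to C1. C10-C7 forms and O9-C11 breaks. C1-O9 rises to a double bond, C11-C5 rises to a double bond, and C5-C7 drops to a single bond. The product is a ring ketone with the new side chain on C10. The atoms O9, C1, C10, C7, C5 and C11 make up the ring of six at the transition state, and they lie roughly as in the boat form of cyclohexane.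

The forecaster reasoned from a chair barrier for this ether. It thought that the benzene ring must be disrupted and that the remote ethyl group would help only weakly. It judged that the boat would add a penalty from eclipsing and from poorer overlap of the two allyl fragments. The methyl group on C7 should make the boat somewhat worse than a plain allyl case. The forecaster pictured O9-C11 as strongly stretched at the saddle point. C10-C7 should still be long, since C10 would be a poor nucleophilic terminus and the boat would tend to lengthen a forming bond. The forecaster reasoned that the sacrifice of the benzene ring would pull the transition state toward the product side. It concluded that the open geometry would keep it central overall.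

Now the energy. Energies are given in electronic energy at ωB97M-V/def2-TZVP//B3LYP-D3(BJ)/def2-SVP in the gas phase and a barrier is counted from the reactant at its lowest located minimum, unless something else is named. The passage through the boat transition state costs a 43.2 kcal/mol barrier in electronic energy above the reactant at its lowest located minimum at ωB97M-V/def2-TZVP//B3LYP-D3(BJ)/def2-SVP in the gas phase. The blind forecast of 38.0 kcal/mol for the barrier in electronic energy above the reactant at its lowest located minimum at ωB97M-V/def2-TZVP//B3LYP-D3(BJ)/def2-SVP in the gas phase proved 5.2 kcal/mol too low. The path runs in one stage. The step closes with a reaction energy that comes to 10.3 kcal/mol in electronic energy between the reactant and the product, each at its lowest located minimum at ωB97M-V/def2-TZVP//B3LYP-D3(BJ)/def2-SVP in the gas phase.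

Next, the ether link. The calculation starts it with O9-C11 at 1.42 Å at the reactant end of the path. The optimised saddle point has O9-C11 at 2.33 Å at the transition state. The forecast of 1.95 Å for O9-C11 proved 0.38 Å too short.

The new carbon-carbon bond is measured against its finished form, C10-C7 at 1.57 Å at the product end of the path. The saddle point has C10-C7 at 2.31 Å at the transition state. The forecast of 2.30 Å for C10-C7 proved 0.01 Å too short, which counts as a hit.

The remaining quantities are charges and bond orders, and charges are IAO charges and bond orders are Wiberg bond orders in the IAO basis, at B3LYP-D3(BJ)/def2-SVP. The oxygen carries -0.33 e on O9 at the reactant end of the path and then -0.47 e on O9 at the transition state. The methylene carbon carries -0.04 e on C11 at the reactant end of the path and then -0.18 e on C11 at the transition state. At the ring end of the new bond stand -0.20 e on C10 at the reactant end of the path and then -0.17 e on C10 at the transition state. At its side-chain end stand -0.12 e on C7 at the reactant end of the path and then -0.04 e on C7 at the transition state.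

The two bonds in question have a bond order of 0.33 for C10-C7 and a bond order of 0.18 for O9-C11. The ring of six also holds a bond order of 1.52 for C1-O9 and a bond order of 1.62 for C11-C5. Its other two bonds show a bond order of 1.15 for C10-C1 and a bond order of 1.34 for C5-C7. Outside it lie a bond order of 1.29 for C10-C6 and a bond order of 1.53 for C6-C2.

That leaves the position on the path. C10-C7 has made 35% of its change in bond order, and O9-C11 has made 81% of its change in bond order. At the transition state, O9-C11 is further along than C10-C7. The two forming and breaking bonds have made 58% of their change in bond order on average at the transition state. The blind forecast that the transition state would be central holds: the transition state is central.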